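Bonds to make and break, labelled on the reacting atoms: `CO[C:8]#[CH:9].C1CC1O[BH:7]OC1CC1>>CO[C:8](=[CH2:9])[B:7](OC1CC1)OC1CC1`. As drawn, from left to right, this step is a hydroboration of an alkyne by a free monomeric borane, boron and hydrogen adding to one side over four centres. C8-B7 and C9-H7 are the two that form, and B7-H7 is the one that breaks. The alkyne is `[CH:9]#[C:8]OC`, with a triple bond between C8 and C9. C8 carries the methoxy group through its oxygen, and C9 is the terminal carbon, with one hydrogen of its own. The borane is `[BH:7](OC1CC1)OC1CC1`, and B7 has three neighbours as drawn: H7 and two oxygens. Each of those oxygens carries a cyclopropyl group, a three-membered carbon ring. The product is `[CH2:9]=[C:8](OC)[B:7](OC1CC1)OC1CC1`: C8-C9 is now a double bond, C8 bears the methoxy oxygen and B7, and C9 is a terminal methylene carrying the former H7 and its own hydrogen. Gas phase, electronic energies, barriers from the separated molecules; the geometries come from B3LYP-D3(BJ)/def2-SVP. From B3LYP/def2-SVP to B3LYP-D3(BJ)/def2-SVP this step's barrier goes from 35.5 kcal/mol to 26.7 kcal/mol: by -8.8 kcal/mol. In its class the 126 steps computed alike have a median move of -6.3 kcal/mol; eight of ten are found in the span from -8.4 kcal/mol to -5.3 kcal/mol: this step lies under the lower end of that span. For a next step computed alike expect the barrier at B3LYP-D3(BJ)/def2-SVP within 2.1 kcal/mol of its barrier at B3LYP/def2-SVP plus the class's median: eight of ten or more of the counted steps lay inside. Before anything is added, this step's two barriers stand 8.8 kcal/mol apart; the sum comes to 29.2 kcal/mol with the median, 2.5 kcal/mol away: outside the allowance. This step is itself among the 126 steps counted.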